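Let us put it on the board: in `O=[C:7]1[CH2:8]/[C:3](=C/c2ccncc2)[O:1]1>>O=[C:7]=[O:1].C(c1ccncc1)=[C:3]=[CH2:8]` two bonds have to break, C8-C7 and O1-C3. The reactant as drawn carries a ring of four atoms, O1, C7, C8 and C3. C7 holds a carbonyl oxygen, and C3 has a double bond out of the ring to a carbon that bears a six-membered ring with one nitrogen. On the product side, C7-O1 rises to a double bond in `O=C=O`, and C8-C3 rises to a double bond in `[CH2:8]=[C:3]=Cc1ccncc1`, where C3 is the middle carbon of the allene, double-bonded on both sides.

As drawn, from left to right, this step is a loss of carbon dioxide from a 4-alkylidene beta-lactone to an allene.

We have two questions for this board. How high does the saddle point between these two sides stand, and where do the two sides lie relative to each other? And once we have those numbers, how far do they differ from one level of theory to another?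

We locate the saddle point and the minima on both sides by optimising at B3LYP-D3(BJ)/def2-SVP in the gas phase. Every other level we write up here is a single point on those geometries. For the whole board, what follows is electronic energy at B3LYP-D3(BJ)/def2-SVP in the gas phase wherever nothing else is named, with each barrier counted from the reactant at its lowest located minimum.

The level of the geometries themselves gives a barrier in electronic energy above the reactant at its lowest located minimum at B3LYP-D3(BJ)/def2-SVP in the gas phase that comes to 49.3 kcal/mol. For the two sides, we note a reaction energy in electronic energy between the separate, relaxed molecules of the two sides at B3LYP-D3(BJ)/def2-SVP in the gas phase that comes to 1.2 kcal/mol.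

Now we open a new column for B3LYP/def2-SVP, which keeps the basis set of the geometry's own level. What do we write there? The calculation gives a barrier in electronic energy above the reactant at its lowest located minimum at B3LYP/def2-SVP//B3LYP-D3(BJ)/def2-SVP in the gas phase that comes to 50.2 kcal/mol. Beneath it we enter a reaction energy in electronic energy between the separate, relaxed molecules of the two sides at B3LYP/def2-SVP//B3LYP-D3(BJ)/def2-SVP in the gas phase that comes to -1.8 kcal/mol. Set against B3LYP-D3(BJ)/def2-SVP, B3LYP/def2-SVP//B3LYP-D3(BJ)/def2-SVP moves the barrier, counted from the reactant at its lowest located minimum, by 0.9 kcal/mol, which counts as about the same, both in electronic energy in the gas phase.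

Two further columns belong to PBE0-D3(BJ)/def2-TZVP and M06-2X/def2-TZVP, which share a basis set between them. We take them one at a time, and each gets the same three entries. The first column opens with a barrier in electronic energy above the reactant at its lowest located minimum at PBE0-D3(BJ)/def2-TZVP//B3LYP-D3(BJ)/def2-SVP in the gas phase that comes to 52.3 kcal/mol. Its second entry is a reaction energy in electronic energy between the separate, relaxed molecules of the two sides at PBE0-D3(BJ)/def2-TZVP//B3LYP-D3(BJ)/def2-SVP in the gas phase that comes to 3.8 kcal/mol. Set against B3LYP-D3(BJ)/def2-SVP, PBE0-D3(BJ)/def2-TZVP//B3LYP-D3(BJ)/def2-SVP raises the barrier, counted from the reactant at its lowest located minimum, by 3.0 kcal/mol, both in electronic energy in the gas phase.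

In the next column, we find a barrier in electronic energy above the reactant at its lowest located minimum at M06-2X/def2-TZVP//B3LYP-D3(BJ)/def2-SVP in the gas phase that comes to 54.6 kcal/mol. Under it goes a reaction energy in electronic energy between the separate, relaxed molecules of the two sides at M06-2X/def2-TZVP//B3LYP-D3(BJ)/def2-SVP in the gas phase that comes to -0.8 kcal/mol. Set against B3LYP-D3(BJ)/def2-SVP, M06-2X/def2-TZVP//B3LYP-D3(BJ)/def2-SVP raises the barrier, counted from the reactant at its lowest located minimum, by 5.3 kcal/mol, both in electronic energy in the gas phase.

One column is still empty, and it has a basis set of its own. What goes into it? The computed entry is a barrier in electronic energy above the reactant at its lowest located minimum at ωB97X-D/6-311+G(d,p)//B3LYP-D3(BJ)/def2-SVP in the gas phase that comes to 52.5 kcal/mol. We add a reaction energy in electronic energy between the separate, relaxed molecules of the two sides at ωB97X-D/6-311+G(d,p)//B3LYP-D3(BJ)/def2-SVP in the gas phase that comes to -0.6 kcal/mol. Set against B3LYP-D3(BJ)/def2-SVP, ωB97X-D/6-311+G(d,p)//B3LYP-D3(BJ)/def2-SVP raises the barrier, counted from the reactant at its lowest located minimum, by 3.2 kcal/mol, both in electronic energy in the gas phase.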